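`C=[CH:2][N:8](O)[C:1](C)=[O:7]`

Ring of four reacting atoms at the saddle point: C1, O7, C2 and N8, in the step `C=[CH:2][N:8](O)[C:1](C)=[O:7]>>C=[CH:2][O:7]/[C:1](C)=[N:8]/O`. Sorted by what happens to the bonds, this step stands with steps that start from one molecule, from two public data sets, recomputed at one level, in which likewise a carbon-oxygen bond forms, a carbon-nitrogen bond breaks, a carbon-nitrogen single bond becomes a double bond and a carbon-oxygen double bond becomes a single bond. Of a structure only the changing bonds, and which of them have an atom in common, decide on membership; 10 non-hydrogen atoms is the largest member's size. The reactant is an open-chain acetamide with no hydrogen on its nitrogen. N8 carries three groups: the acetyl carbon C1, a hydroxyl group, and a vinyl group attached through C2. C1 bears a methyl group and is double-bonded to O7, the carbonyl oxygen. C2 is the inner vinyl carbon, with one hydrogen and a methylene end. In the reactant O7 and C2 are unbonded, three bonds apart along the chain O7, C1, N8, C2. Both molecules are drawn neutral, with no formal charges, and they are isomers of each other. The vinyl group passes from nitrogen to oxygen: C2-N8 breaks and C2-O7 forms. In the same step, C1-N8 rises to a double bond and C1-O7 drops to a single bond. New in the product are the vinyl group on O7, which now links C1 and C2, and the carbon-nitrogen double bond at C1. N8 now bears that double bond and the hydroxyl group, and C1 bears the methyl group, O7 and N8. In this class one molecule passes through the saddle point; its barriers here are measured from the minimum at the reactant end of the path, at B3LYP-D3(BJ)/def2-SVP, on that level's own geometries and harmonic frequencies, the gas ideal at 1 atm, 298.15 K. A free energy of activation holds more than the electronic barrier: the changes in zero-point energy and thermal enthalpy, and the entropy change times minus the temperature. This step's barrier: 64.9 kcal/mol in electronic energy, 62.8 kcal/mol in free energy; the correction is -2.1 kcal/mol. -2.3 kcal/mol is the median correction over 111 of the class's steps, and -3.1 kcal/mol to -1.1 kcal/mol holds four in five of them; the step told here lies inside that range. For a further step of the class: its electronic barrier less 2.3 kcal/mol, margin 1.2 kcal/mol: enough in at least four of five counted steps. Here: 64.9 kcal/mol less 2.3 kcal/mol leaves 62.6 kcal/mol, against 62.8 kcal/mol computed: 0.2 kcal/mol apart, inside the margin.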